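`[cH:7]1[cH:6][n:3][n:1][cH:11][n:4]1.[CH2:8]=[CH2:10]>>[CH:7]1=[N:4][C@@H:11]2[N:1]=[N:3][C@H:6]1[CH2:8][CH2:10]2`

`[cH:7]1[cH:6][n:3][n:1][cH:11][n:4]1.COC(=O)O[CH:10]=[CH2:8]>>COC(=O)O[C@H:10]1[C@@H:11]2[N:1]=[N:3][C@@H:6]([CH:7]=[N:4]2)[CH2:8]1`

The two reactions drawn here belong to one class: read from left to right, each is a Diels-Alder reaction of an azine with an alkene or allene.

In both reactions the ring partner is the same triazine, a six-membered ring with three nitrogens, N1, N3 and N4, and three carbons, C6, C7 and C11. N1 and N3 are neighbours, and C11 stands between N1 and N4. The reacting carbons, C6 and C11, lie opposite each other in the ring. The other partner is an alkene with its double bond between C8 and C10. The same two bonds form in both reactions, C6-C8 and C11-C10, and no bond breaks as drawn. C8-C10 drops to a single bond. In the ring, N3-N1 rises to a double bond and C7-N4 rises to a double bond, while C6-N3, N1-C11, C7-C6 and C11-N4 are single bonds in the product. In the hydrogen member the alkene is plain ethene, with hydrogen on C10. In the methoxycarbonyloxy member the methoxycarbonyloxy group takes the place of that hydrogen, joined through an oxygen. This one changed group sits directly on C10, an atom that gains a bond to C11. Each product is a bridged bicycle with C6 and C11 as bridgeheads, linked through N3-N1, through C7-N4 and through C8-C10.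

The two barriers have the same kind of zero: the separated molecules; every barrier below is an electronic energy at B3LYP-D3(BJ)/def2-SVP; which barrier is the lower is said only for gaps over 1.0 kcal/mol; one set of geometries, from the gas phase, serves both media. The hydrogen member's barrier stands at 14.9 kcal/mol and the methoxycarbonyloxy member's at 16.8 kcal/mol in the gas phase: the two lie 1.9 kcal/mol apart, and the hydrogen member has the lower barrier. The hydrogen member comes to a barrier of 14.8 kcal/mol in a conductor-like polarizable continuum model of acetonitrile, the methoxycarbonyloxy member to one of 17.2 kcal/mol; the gap is 2.4 kcal/mol, and the lower barrier is the hydrogen member's. The change from the gas phase to the conductor-like model of acetonitrile moves the hydrogen member's barrier by -0.1 kcal/mol and the methoxycarbonyloxy member's by +0.4 kcal/mol; taken as the methoxycarbonyloxy member's barrier less the hydrogen member's, the gap is +1.9 kcal/mol in the gas phase and +2.4 kcal/mol in the conductor-like model of acetonitrile, a move of 0.5 kcal/mol. Over 406 counted pairs, made of 314 reactions of this class, the same change of medium moves a barrier by 1.1 kcal/mol in the median and a pair's gap by 0.7 kcal/mol, sizes without sign; eight of ten gaps move by 1.4 kcal/mol or less; of the 254 pairs whose gap is called in the gas phase, the order in the conductor-like model of acetonitrile is the same in 192, the reverse in 5 and too close to call in 57; this pair is among those counted. If a further pair of this class is in question, the gap in the conductor-like model of acetonitrile is usually found within 1.4 kcal/mol of the gap in the gas phase; against a gap's 0.7 kcal/mol, a barrier's own median move is 1.1 kcal/mol: more, but not twice as much; how true the continuum model is lies outside these numbers. The gap of this pair moves by 0.5 kcal/mol, which lies within the 1.4 kcal/mol that covers eight cases of ten; the hydrogen member has the lower barrier in the gas phase and in the conductor-like model of acetonitrile alike: the order holds.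

How often such an estimate holds was counted on some computed cases of the class; for further cases it may hold less often.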